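`C[CH:1]([CH3:8])[S@@:2](C)=[N:4]C(=O)c1ccccc1`

The bonds to make and break are H8-N4, H8-C8 and C1-S2, all in this drawing: `C[CH:1]([CH3:8])[S@@:2](C)=[N:4]C(=O)c1ccccc1>>C[CH:1]=[CH2:8].C[S:2][NH:4]C(=O)c1ccccc1`. As drawn, from left to right, this step is a syn elimination of a sulfilimine over five centres, the nitrogen taking the beta hydrogen, giving an alkene and a sulfenamide. Note to self on the reactant, `C[CH:1]([CH3:8])[S@@:2](C)=[N:4]C(=O)c1ccccc1`: sulfur S2 is the hub, and its configuration is drawn. S2 carries a methyl group, C1 of an isopropyl group, and a double bond to N4. N4 bears a benzoyl group, with its carbonyl carbon attached directly to the nitrogen. C1 holds S2, one hydrogen and two methyl carbons. Watch the labels here: C8 is the methyl carbon that carries H8, and the other methyl carbon has no label. The chain H8, C8, C1, S2, N4 runs through all the reacting atoms. H8-C8 breaks and H8-N4 forms. C1-S2 breaks. C8-C1 rises to a double bond, giving propene. In the sulfenamide, N4 bears the former H8 and a single bond to S2, and S2 bears only N4 and its methyl group. The two barriers are taken from the reactant at its lowest located minimum; one level serves throughout, B3LYP-D3(BJ)/def2-SVP in the gas phase, for geometries and harmonic frequencies too; in this class one molecule passes through the saddle point. A barrier with zero-point energy is the electronic barrier plus the change in the energy that vibrations retain at absolute zero. The correction of -4.0 kcal/mol carries this step's electronic barrier, 24.9 kcal/mol, to the barrier with zero-point energy, 20.9 kcal/mol. 95 steps counted for the class: a median correction of -3.7 kcal/mol, four in five between -3.9 kcal/mol and -3.5 kcal/mol; this step's correction lies under that range. Once 3.7 kcal/mol was taken off, the electronic barrier came within the margin, 0.2 kcal/mol, of the barrier with zero-point energy in at least four of five counted steps; estimate a further step likewise. Here: 24.9 kcal/mol less 3.7 kcal/mol leaves 21.2 kcal/mol, against 20.9 kcal/mol computed: 0.3 kcal/mol apart, outside the margin. With the geometries unchanged, a better level, ωB97M-V/def2-TZVP, gives this step an electronic barrier of 35.1 kcal/mol.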